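The forecaster thought first of what the five-membered ring of `N[C@@H:3]1[NH:5][C:9](=O)O[CH2:4]1` has to give up. The drawn structures fix the bookkeeping: C3-C4 breaks, N5-C9 breaks, and C4-C9 forms, so that a three-membered ring, `O=[C:9]1O[CH2:4]1`, departs from the amidine `[H]/[N:5]=[CH:3]\N`. The four reacting atoms C3, C4, C9 and N5 make up a ring of four at the transition state.

The forecaster reasoned that the amino group on C3 and the ring nitrogen N5 would both support C3 while its bond to the methylene carbon stretched. It reasoned that negative character would build on C4 and would be handed to the carbonyl carbon C9 as the nitrogen let go. The forecaster judged that two strong single bonds would be traded for one weak single bond and a carbon-nitrogen pi bond, and that the reaction should therefore cost much energy. The forecaster inferred that the transition state should lie late, with the new ring bond close to made and the nitrogen-carbonyl bond close to severed. For the two lengths it expected the forming bond to be stretched beyond a normal single bond, and it expected the breaking nitrogen-carbonyl bond to be slightly longer still. The forecaster argued that a four-centre reorganisation of this kind should be effectively forbidden, and that the barrier should be very large on that account as well.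

The geometry comes before the energies. At the saddle point the calculation gives lengths of 1.88 Å for C4-C9 and 2.66 Å for C3-C4 and 1.46 Å for N5-C9 at the transition state. For reference, the ring starts with N5-C9 at 1.38 Å at the reactant end of the path, and the small ring ends with C4-C9 at 1.45 Å at the product end of the path. The saddle point carries a single imaginary frequency of 507i cm-1, and of the stretching of the three forming and breaking bonds in the imaginary mode, C4-C9 makes up 84%.

How far has each bond changed there? On the conventions, the bond orders are of Wiberg's kind, in the IAO basis and the charges are IAO charges, at B3LYP-D3(BJ)/def2-SVP. By these orders, C3-C4 has covered 82% of the way to its product bond order at the transition state, whereas C4-C9 has covered 42% of the way to its product bond order. For the third bond, N5-C9 has covered 22% of the way to its product bond order. Averaged, the three forming and breaking bonds have made 49% of their change in bond order on average. The charges speak to the methylene carbon: the calculation gives -0.06 e on C4 at the reactant end of the path and -0.34 e on C4 at the transition state. As for the course of the reaction, the path runs in two stages through a single transition state, with no minimum between them, and along the path C3-C4 changes before N5-C9.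

The energies need a convention: barriers are counted from the minimum at the reactant end of the path; unless something else is named they are given in electronic energy, in the gas phase, at ωB97M-V/def2-TZVP//B3LYP-D3(BJ)/def2-SVP. The calculation gives a 92.7 kcal/mol barrier in electronic energy above the minimum at the reactant end of the path at ωB97M-V/def2-TZVP//B3LYP-D3(BJ)/def2-SVP in the gas phase. Across the whole step it gives a reaction energy of 51.5 kcal/mol in electronic energy between the minima at the two ends of the path at ωB97M-V/def2-TZVP//B3LYP-D3(BJ)/def2-SVP in the gas phase.

The verdicts go item by item. On the height of the climb, the blind forecast of 68.0 kcal/mol for the barrier in electronic energy above the minimum at the reactant end of the path at ωB97M-V/def2-TZVP//B3LYP-D3(BJ)/def2-SVP in the gas phase came out 24.7 kcal/mol too low. On the place of the saddle point, the blind forecast that the transition state would be late does not hold: the saddle point is central. On the bond that closes the small ring, the blind forecast of 1.90 Å for C4-C9 at the transition state came out 0.02 Å too long, which counts as a hit. On the bond from nitrogen to the carbonyl carbon, the forecast of 1.95 Å for N5-C9 came out 0.49 Å too long.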